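`Cl[C:6]#[N+:8][O-:1].C[C:3](c1ccc(OC(F)(F)F)cc1)=[S:9]`

Ring to watch: five atoms, O1, N8, C6, S9 and C3, close up at the transition state of `Cl[C:6]#[N+:8][O-:1].C[C:3](c1ccc(OC(F)(F)F)cc1)=[S:9]>>C[C@:3]1(c2ccc(OC(F)(F)F)cc2)[O:1][N:8]=[C:6](Cl)[S:9]1`. One molecule is a nitrile oxide with a chlorine on its carbon. In it, C6 carries the chlorine and a triple bond to N8, N8 carries a formal plus charge, and O1 is a terminal oxygen, bonded to N8 alone, with a formal minus charge. The other molecule is a thioketone. Its C3 is double-bonded to S9 and carries a methyl group and a phenyl ring, and that ring has a trifluoromethoxy group para to C3. Neither C3 nor C6 bears a hydrogen. The two ends of the nitrile oxide, O1 and C6, add across the carbon-sulfur double bond: C6-S9 forms on one side of the ring and O1-C3 forms on the other. S9-C3 drops to a single bond, and C6-N8 goes from a triple to a double bond. New in the product is a ring of five atoms in which C3 bears both O1 and S9 and is a stereocentre, drawn as one enantiomer, while C6 bears S9 next to its chlorine. The formal charges on N8 and O1 are gone. For this reaction's class there is a card (a summary in numbers, counted over reactions of one class), made from 34 reactions that we computed ourselves; as drawn, each is a 1,3-dipolar cycloaddition of a nitrile oxide to a thiocarbonyl group; these reactions all pair a nitrile oxide with a thioaldehyde whose thioformyl group stands on a saturated carbon or an aromatic ring, or a thioketone; they have 11 to 21 non-hydrogen atoms in all. Electronic energies throughout, at ωB97M-V/def2-TZVP//B3LYP-D3(BJ)/def2-SVP in the gas phase; barriers are measured from the separated molecules. On the card the middle eight tenths of the barriers run from 1.7 kcal/mol to 5.5 kcal/mol, around a median of 3.5 kcal/mol. For a member left out, the estimate by the others' median lies 1.2 kcal/mol from its calculated barrier on the mean; it comes within two kcal/mol for 79% of the members. The card's estimate for this reaction, made without it, comes to 3.6 kcal/mol. Computed, this reaction's barrier comes to 2.3 kcal/mol. That lies inside the span of the card's middle eight tenths. The estimate stands 1.3 kcal/mol too high, which is about as large as the 1.2 kcal/mol that the card errs by on the mean. At the saddle point, C6-S9: between 2.35 Å and 2.49 Å in eight of ten of the card's reactions, 2.43 Å by the card's estimate, 2.47 Å in the calculation; O1-C3: between 2.34 Å and 2.57 Å in eight of ten of the card's reactions, 2.47 Å by the card's estimate, 2.55 Å in the calculation.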